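`COC[C@H:3]([CH3:1])[O:5][C:2](C)=[O:9]`

The named atoms H1, O9, C1, C3 and O5 carry the bonds that have to be made and broken in `COC[C@H:3]([CH3:1])[O:5][C:2](C)=[O:9]>>COC[CH:3]=[CH2:1].C[C:2](=[O:5])[OH:9]`. The step drawn here, read from left to right, is an ester pyrolysis (syn elimination of an acid from a carboxylic or carbonic ester). The reactant, `COC[C@H:3]([CH3:1])[O:5][C:2](C)=[O:9]`, is an acetate ester in which the oxygen O5 is bonded to the stereocentre C3. C3 also bears one hydrogen, the methyl carbon C1 and a methoxymethyl group, and C1 carries H1. The acyl carbon C2 bears a methyl group, O5 and the carbonyl oxygen O9. The products are methyl allyl ether, `[CH2:1]=[CH:3]COC`, and acetic acid, `C[C:2](=[O:5])[OH:9]`. H1-O9 is new on the product side, while H1-C1 and C3-O5 are gone: H1 passes from C1 to O9. C1-C3 rises to a double bond, O5-C2 rises to a double bond, and C2-O9 drops to a single bond. In the acid, O5 is the carbonyl oxygen. H1, C1, C3, O5, C2 and O9 form the ring of six atoms at the transition state. All energies are electronic energies in the gas phase; a reaction energy is the difference between the separate, relaxed molecules of the two sides; the two levels differ in how the energy is computed, not in the structures: the geometries are those of B3LYP-D3(BJ)/def2-SVP. For this step the calculation gives a reaction energy of 24.4 kcal/mol at B3LYP-D3(BJ)/def2-SVP and of 18.5 kcal/mol at B3LYP-D3(BJ)/def2-TZVP, a shift of -5.9 kcal/mol. Over 220 counted steps of this class, the same change of level shifts the reaction energy by -5.3 kcal/mol in the median, by -6.3 kcal/mol to -4.7 kcal/mol in eight of ten; this step, one of those counted, lies inside that span. For a further step in this class, its reaction energy at B3LYP-D3(BJ)/def2-SVP less 5.3 kcal/mol stands for the one at B3LYP-D3(BJ)/def2-TZVP, allowing 1.0 kcal/mol (how far that span reaches from its median); it is the shift's spread that the margin measures: how near either level comes to the true value is another matter. Worked on this step, 24.4 kcal/mol less 5.3 kcal/mol makes 19.1 kcal/mol, where B3LYP-D3(BJ)/def2-TZVP gives 18.5 kcal/mol; the difference, 0.6 kcal/mol, is inside the margin.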